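Start with the groups you can read off the drawing, `C[C:5](=O)[O:2]/[CH:1]=[CH:9]\[CH:6]=[N:3]\c1ccccc1Cl>>C[C:5](=O)[N:3](c1ccccc1Cl)/[CH:6]=[CH:9]\[CH:1]=[O:2]`: an acetyl group at one end of the chain, a chlorophenyl group at the other. As drawn, from left to right, this step is a 1,5-shift of an acyl group from oxygen to nitrogen.

What does the reactant hold? Read it from the left. A methyl group and a carbonyl oxygen sit on C5, and C5 is also bonded to O2, so C5 is the carbonyl carbon of an ester. O2 links that acetyl group to C1. C1 is doubly bonded to C9, C9 is singly bonded to C6, and C6 is doubly bonded to N3. Each of C1, C9 and C6 carries one hydrogen and no other substituent. N3 is an imine nitrogen. Its remaining bond goes to a carbon of the benzene ring, and the chlorine sits on the ring carbon next door. So the reacting atoms are the chain O2, C1, C9, C6, N3, with C5 attached at its oxygen end.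

Which bonds have to change? N3-C5 forms and O2-C5 breaks, so the acetyl group exchanges oxygen for nitrogen as its partner. The methyl group and the carbonyl oxygen stay on C5. What happens along the chain? C6-C9 rises to a double bond, and C1-O2 rises to a double bond. N3-C6 drops to a single bond, and C9-C1 drops to a single bond.

And what is new in the product? N3 is now an amide nitrogen bearing the acetyl group, the chlorophenyl group and C6, and C1 is now an aldehyde carbon with O2 as its carbonyl oxygen.

B3LYP-D3(BJ)/def2-SVP for energies, geometries and harmonic frequencies alike, an ideal gas at 298.15 K and 1 atm; in this class one molecule passes through the saddle point, and barriers count from the reactant at its lowest located minimum. The Gibbs free energy of activation is the electronic barrier plus the changes in zero-point energy and thermal enthalpy, plus the entropy term, which is minus the temperature times the change in entropy. The barrier goes from 11.9 kcal/mol in electronic energy to 13.8 kcal/mol in free energy: by +1.9 kcal/mol. The entropy term alone comes to +2.9 kcal/mol: a single molecule keeps its translation and nearly all its rotation on the way to the saddle point. 96 reactions counted for the class: a median correction of +2.0 kcal/mol, four in five between +1.2 kcal/mol and +2.5 kcal/mol; here it lies inside that range. Among these reactions a correction of +2.0 kcal/mol brought the electronic barrier to the one in free energy, within a margin of 0.8 kcal/mol, in at least four cases in five. Here: 13.9 kcal/mol by the sum, 13.8 kcal/mol by the calculation: 0.1 kcal/mol apart, inside the margin.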